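How far along its path does the saddle point of this step lie, and where does it stand among steps of the same class?

Let us take that slowly. Begin at the reactant end of the path, before any bond has started to change, with the whole step written out: `CC(C)(C1OCCO1)[c:3]1[n:6][s:9][c:7](=O)[o:8]1>>CC(C)(C1OCCO1)[C:3]#[N+:6][S-:9].O=[C:7]=[O:8]`.

As drawn, from left to right, this step is a loss of carbon dioxide from a 1,3,4-oxathiazol-2-one to a nitrile sulfide.

Look at the reactant, `CC(C)([c:3]1[n:6][s:9][c:7](=O)[o:8]1)C1OCCO1`, and start with its heterocycle. That heterocycle is a five-membered ring. Walk round it from C3 and you meet N6, S9, C7 and O8, and O8 is bonded back to C3. Each of the five ring atoms is a reacting atom, so it pays to see what each one carries. C7 sits between S9 and O8 and bears a carbonyl oxygen outside the ring. N6 and S9 carry nothing beyond their ring neighbours. O8 also has only its two ring neighbours.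

C3 is the one ring atom with a substituent. It holds a quaternary carbon, and that carbon bears two methyl groups and a cyclic acetal. The acetal is a saturated five-membered ring of three carbons and two oxygens, attached through the carbon that stands between its two oxygens. The substituent on C3 is drawn the same on both sides of the arrow.

Now read across to the products. Two bonds break, C3-O8 and S9-C7, and no new bond forms between separate atoms. Those two breaks cut the ring into two molecules. One piece keeps C3, N6 and S9 as a chain, `CC(C)([C:3]#[N+:6][S-:9])C1OCCO1`. In this product C3-N6 is drawn as a triple bond, N6 bears a formal positive charge and S9, now at the end of the chain, bears a formal negative charge. The other piece holds C7 with its carbonyl oxygen and O8, and it leaves as carbon dioxide, `O=[C:7]=[O:8]`. There C7-O8 rises to a double bond.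

Energies are electronic, at B3LYP-D3(BJ)/def2-SVP in the gas phase, counted from the minimum at the reactant end of the path; how far a bond has come means the share made of its change in Wiberg bond order between the path's two ends. This step's barrier is 32.3 kcal/mol and its reaction energy +8.0 kcal/mol. The saddle point in numbers: C3-O8 2.06 Å (bond order 0.27) and S9-C7 2.16 Å (bond order 0.55). There the two breaking bonds have come 61% of their way on the mean; in its class, 210 steps computed alike, the median is 62% and eight of ten lie between 61% and 63%: this step lies at the lower edge of that span, within a point of its end. Up to a reaction energy of +8.4 kcal/mol, their median, these steps make up the less uphill half, with saddle points at a median of 62%; the other half at 62%: within a point of each other: in this class the two halves do not part; this step is of the less uphill half. The 159 classes computed alike, cut in three by their median reaction energies: in the most downhill third (-108.0 kcal/mol to -34.6 kcal/mol) the classes' saddle points lie at a median of 26%, in the middle third at 39%, in the third at the uphill end (-9.5 kcal/mol to +38.3 kcal/mol) at 51%; this step's class, at +8.4 kcal/mol, is of the last third; for related steps textbooks know this direction, the more downhill the earlier the saddle point, as the Hammond postulate. Of every 100 steps of this step's class 100 have the bond in C3-O8's place further along at the saddle point, 0 the one in S9-C7's place, and in 0 the two are level or no call can be made; in this step C3-O8 is the further along. In this step's class the bonds have come within one point of the class's median in eight of ten or more of the steps: so much to allow for on a next step of the class.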